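The forecaster thought of a ring closure the moment it saw the two molecules side by side. I go through its reasoning before I look at any number.

I begin with what is drawn. Partner A is `CC(=O)[CH:4]=[N+:3]=[N-:2]`, which bears N2, N3 and C4, and partner B is `[CH2:1]=[C:7](C)SC`, which bears C1 and C7. In partner A, C4 carries an acetyl group and a hydrogen. N3 sits in the middle of the chain and N2 is the terminal nitrogen. In partner B, C7 carries a methyl group and a methylthio group. C1 is a plain methylene end. The whole change reads `CC(=O)[CH:4]=[N+:3]=[N-:2].CS[C:7](C)=[CH2:1]>>CS[C@@:7]1(C)[C@H:4](C(C)=O)[N:3]=[N:2][CH2:1]1`. C4-C7 forms. N2-C1 forms. The product ring, as drawn, has five members, with two nitrogens next to each other in it. C7 ends up with four substituents that are all carbon or sulfur.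

Now the forecast. The forecaster reasoned that the acetyl group would pull down the empty orbital of partner A. It reasoned that the methylthio group would push electron density toward the methylene end of partner B. The filled orbital of partner B was expected to meet the empty orbital of partner A at the terminal nitrogen. The forecaster inferred that the nitrogen-carbon contact should be the tighter one at the saddle point. The carbon-carbon contact was expected to stay long, since the forecaster pictured a hard approach to a carbon with two groups on it. The forecaster judged the pairing of the two partners to be a good polar match, so it expected an easy climb from the complex. It thought that building the quaternary carbon and giving up conjugation in partner A would cost something. With both contacts still open, the forecaster concluded that the saddle point would be early.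

Now I turn to the calculation, one item after the other.

Geometry comes up as my opening question. The reacting atoms form a ring of five atoms at the saddle point, with the carbonyl of the acetyl group s-cis to the reacting N3-C4 double bond. The carbon-carbon contact is what I look at now. The optimised saddle point has C4-C7 at 2.26 Å at the transition state. The forecast of 2.45 Å for C4-C7 was 0.19 Å too long. For scale, the finished ring has C4-C7 at 1.56 Å at the product end of the path.

Next the nitrogen-carbon contact. Here the optimised structure shows N2-C1 at 2.08 Å at the transition state. On this distance, the forecast of 2.15 Å for N2-C1 was 0.07 Å too long, which counts as a hit. The closed ring holds N2-C1 at 1.48 Å at the product end of the path.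

Lengths alone do not tell me how much bonding there is. I need bond orders. A word on what they mean here: the charges are IAO charges and the bond orders are of Wiberg's kind, in the IAO basis, at B3LYP-D3(BJ)/def2-SVP. The calculation assigns a bond order of 0.36 for C4-C7 at the transition state and a bond order of 0.42 for N2-C1. Set against the whole change of each bond, C4-C7 stands at 38% of its change in bond order, and N2-C1 stands at 42% of its change in bond order. On average the two forming bonds stand at 40% of their change in bond order. That brings me to where the saddle point lies on the way to the ring: the blind forecast that the transition state would be early does not hold: the saddle point is central.

I also want to know how the path is built. Along the path the bonds change in one stage.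

The orbitals are the next thing I check. The gap from the HOMO of partner B to the LUMO of partner A at B3LYP-D3(BJ)/def2-SVP, 3.8 eV, is smaller than the gap from the HOMO of partner A to the LUMO of partner B at B3LYP-D3(BJ)/def2-SVP, 6.9 eV. How much charge crosses between the partners? In the calculation, partner A has given up 0.03 e of charge at the transition state.

Now the energy. I fix the convention before I quote anything: what follows is electronic energy at PBE0-D3(BJ)/def2-TZVP on geometries from B3LYP-D3(BJ)/def2-SVP in the gas phase wherever nothing else is named, with each barrier counted from the complex of the two partners. What does the ring closure return? The path ends with a reaction energy in electronic energy between the minima at the two ends of the path at PBE0-D3(BJ)/def2-TZVP//B3LYP-D3(BJ)/def2-SVP in the gas phase that comes to -17.1 kcal/mol.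

The climb is the only question I have left. How high is it from the complex? The computed profile has a 26.6 kcal/mol barrier in electronic energy above the complex of the two partners at PBE0-D3(BJ)/def2-TZVP//B3LYP-D3(BJ)/def2-SVP in the gas phase. The blind forecast of 16.0 kcal/mol for the barrier in electronic energy above the complex of the two partners at PBE0-D3(BJ)/def2-TZVP//B3LYP-D3(BJ)/def2-SVP in the gas phase was 10.6 kcal/mol too low.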